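Which bonds have to be made and broken in `COC(=O)C[CH2:2][C:3](=O)[N:1]=[N+:5]=[N-:6]>>COC(=O)C[CH2:2][N:1]=[C:3]=O.[N:5]#[N:6]`?

As drawn, from left to right, this step is a Curtius rearrangement.

The new bond is C2-N1, and the bonds that break are C2-C3 and N1-N5. On the left stands one molecule, the acyl azide `COC(=O)C[CH2:2][C:3](=O)[N:1]=[N+:5]=[N-:6]`. Its carbonyl carbon C3 carries an oxygen, the methylene carbon C2 and the nitrogen N1. From N1 the azide chain runs on to N5 and then to N6, with a formal positive charge on N5 and a formal negative charge on N6. At the other end of the carbon chain sits a methyl ester, and a second methylene group links that ester to C2.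

On the right stand two molecules. One is the isocyanate `COC(=O)C[CH2:2][N:1]=[C:3]=O`, in which N1 carries C2 and C3 stands between N1 and its oxygen, with a double bond to each. C3-N1 rises to a double bond. C2 is a methylene carbon on both sides: its partners are the second methylene group and C3 on the left, and that group and N1 on the right. The other molecule is dinitrogen, `[N:5]#[N:6]`, built from N5 and N6, both neutral as drawn. N5-N6 rises to a triple bond.

By reaction energy is meant the difference between the separate, relaxed molecules of the two sides; electronic energies in the gas phase are used throughout; one set of geometries, optimised at B3LYP-D3(BJ)/def2-SVP, serves both levels. From B3LYP-D3(BJ)/def2-SVP to ωB97M-V/def2-TZVP this step's reaction energy goes from -42.5 kcal/mol to -51.3 kcal/mol: a shift of -8.8 kcal/mol. In this class, with 224 steps counted, the shift has its median at -9.1 kcal/mol; -9.6 kcal/mol to -8.6 kcal/mol holds eight of ten; this step is among those counted and lies inside that span. As to a further step of the class, its reaction energy at B3LYP-D3(BJ)/def2-SVP less 9.1 kcal/mol stands for the one at ωB97M-V/def2-TZVP, usually to within 0.5 kcal/mol (how far the span above reaches from its median); such a margin covers the move from one level to the other and says nothing of the error left at the second. Worked on this step, -42.5 kcal/mol less 9.1 kcal/mol makes -51.6 kcal/mol; the value computed at ωB97M-V/def2-TZVP is -51.3 kcal/mol, 0.3 kcal/mol away, inside the margin.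

How often such an estimate holds was counted on some computed cases of the class; for further cases it may hold less often.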